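The groups on the reacting atoms can be read off the reaction as drawn, `[CH:2]#[N+:7][O-:9].CS[C:3]1=[CH:6]C(=O)C=CC1=O>>CS[C@:3]12C(=O)C=CC(=O)[C@H:6]1[CH:2]=[N:7][O:9]2`. In the six-membered ring, C3 carries the methylthio group and is bonded to a ring carbonyl carbon. Its double-bond partner C6 carries a hydrogen and stands next to the other carbonyl group of the ring. The second molecule is a chain of three heavy atoms: C2 with its hydrogen, N7 with a formal positive charge, and O9 with a formal negative charge. The step drawn here, read from left to right, is a 1,3-dipolar cycloaddition of a nitrile oxide to an alkene. Two bonds form, C2-C6 and O9-C3. C6-C3 drops to a single bond, and C2-N7, drawn triple on the left, is drawn double on the right. In the product, C3 carries the methylthio group and O9, while C6 carries its hydrogen and C2. The new ring holds five atoms and shares C3 and C6 with the old one.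

At the saddle point, the reacting atoms form a ring of five atoms. This saddle point and the minima on both sides were optimised at B3LYP-D3(BJ)/def2-SVP in gas phase, and every other level here is a single point on those structures. How high is the barrier to this saddle point? What is the reaction energy? How far do these numbers differ from one level to the next?

Throughout, unless something else is named, barriers are counted from the separated molecules and given in electronic energy, in the gas phase, at B3LYP-D3(BJ)/def2-SVP. For the step, the calculation finds a barrier that comes to 3.6 kcal/mol in electronic energy above the separated molecules at B3LYP-D3(BJ)/def2-SVP in the gas phase. The two sides of the reaction are linked by a -33.9 kcal/mol reaction energy in electronic energy between the separate, relaxed molecules of the two sides at B3LYP-D3(BJ)/def2-SVP in the gas phase.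

The next level to consider is B3LYP/def2-SVP. Here the step has a barrier that comes to 11.3 kcal/mol in electronic energy above the separated molecules at B3LYP/def2-SVP//B3LYP-D3(BJ)/def2-SVP in the gas phase. The two sides are linked by a -27.3 kcal/mol reaction energy in electronic energy between the separate, relaxed molecules of the two sides at B3LYP/def2-SVP//B3LYP-D3(BJ)/def2-SVP in the gas phase. With B3LYP-D3(BJ)/def2-SVP as the reference, B3LYP/def2-SVP//B3LYP-D3(BJ)/def2-SVP gives a barrier, counted from the separated molecules, that is 7.7 kcal/mol higher, in electronic energy in the gas phase.

A change of basis set leads to B3LYP-D3(BJ)/def2-TZVP. The saddle point now stands at a barrier that comes to 6.4 kcal/mol in electronic energy above the separated molecules at B3LYP-D3(BJ)/def2-TZVP//B3LYP-D3(BJ)/def2-SVP in the gas phase. For the whole step, the calculation gives a -30.0 kcal/mol reaction energy in electronic energy between the separate, relaxed molecules of the two sides at B3LYP-D3(BJ)/def2-TZVP//B3LYP-D3(BJ)/def2-SVP in the gas phase. With B3LYP-D3(BJ)/def2-SVP as the reference, B3LYP-D3(BJ)/def2-TZVP//B3LYP-D3(BJ)/def2-SVP gives a barrier, counted from the separated molecules, that is 2.8 kcal/mol higher, in electronic energy in the gas phase.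

Another functional enters with ωB97X-D/def2-SVP. The step then has a barrier that comes to 7.8 kcal/mol in electronic energy above the separated molecules at ωB97X-D/def2-SVP//B3LYP-D3(BJ)/def2-SVP in the gas phase. Its two sides are linked by a -40.6 kcal/mol reaction energy in electronic energy between the separate, relaxed molecules of the two sides at ωB97X-D/def2-SVP//B3LYP-D3(BJ)/def2-SVP in the gas phase. With B3LYP-D3(BJ)/def2-SVP as the reference, ωB97X-D/def2-SVP//B3LYP-D3(BJ)/def2-SVP gives a barrier, counted from the separated molecules, that is 4.2 kcal/mol higher, in electronic energy in the gas phase. Outside that comparison, ωB97M-V/def2-TZVP, which benchmarks usually find more accurate, gives this step a reaction energy of -42.0 kcal/mol on the same geometries.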